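`FC(F)(F)[C:7]([CH:9]=[CH2:8])=[CH2:3].Fc1c(F)c(F)c(C[CH:1]=[O:4])c(F)c1F`

Look with me at one position, C7 of the diene, and at the four groups tried there: trifluoromethyl, fluoro, methyl and chloro. In that order, the four dienes are `C=CC(=C)C(F)(F)F`, `C=CC(=C)F`, `C=CC(=C)C` and `C=CC(=C)Cl`. Each of them meets one partner, the aldehyde `O=CCc1c(F)c(F)c(F)c(F)c1F`, whose carbonyl carbon carries a methylene group, and that methylene carries a benzene ring with five fluorines.

What happens when the two meet? Take the trifluoromethyl case with its labels on, and read it from left to right: `FC(F)(F)[C:7]([CH:9]=[CH2:8])=[CH2:3].Fc1c(F)c(F)c(C[CH:1]=[O:4])c(F)c1F>>Fc1c(F)c(F)c(C[C@@H:1]2[CH2:3][C:7](C(F)(F)F)=[CH:9][CH2:8][O:4]2)c(F)c1F`. You have C3 and C8 at the two ends of the diene, with C7 and C9 between them. On the aldehyde you have C1 and O4. The labels carry over unchanged to all four members, and what you read here you can read in each of them.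

Which bonds must form? Two of them: C3-C1 forms, and C8-O4 forms. Count the reacting atoms C1, C3, C7, C9, C8 and O4, and you find a ring of six atoms at the transition state of every member.

Now read the rest of the drawing. C1-O4 drops to a single bond. C3-C7 drops to a single bond, and so does C9-C8, while C7-C9 rises to a double bond. The product is a six-membered ring of one oxygen and five carbons, with its one carbon-carbon double bond between C7 and C9. The methylene with the fluorinated benzene ring stays on C1, and the varied group stays on C7.

Where does that group sit relative to the reacting atoms? C7 is itself one of the six ring atoms, yet it takes up no new bond to the aldehyde. It is bonded directly to C3, where the new carbon-carbon bond forms, and it stands two bonds away from C8, where the new carbon-oxygen bond forms. The two ends of the diene differ as drawn: C3 hangs on the carbon with the group, and C8 hangs on C9, which carries a hydrogen.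

How can you sort the four? Go by the atom bonded to C7. In the fluoro and chloro members a halogen sits directly on C7. In the trifluoromethyl and methyl members a carbon sits there, bearing three fluorines in one case and three hydrogens in the other.

That leaves you with open questions. How high are the barriers? Does the sorting by the atom on C7 show up in them? And what else changes from member to member?

One note comes ahead of the numbers: unless the sentence names something else, read every energy as electronic energy at ωB97M-V/def2-TZVP on geometries from B3LYP-D3(BJ)/def2-SVP in the gas phase and every barrier as measured from the separated molecules. Each member's transition state is the exo one; the endo paths are not compared here.

Put the trifluoromethyl and fluoro members side by side: the barrier in electronic energy above the separated molecules at ωB97M-V/def2-TZVP//B3LYP-D3(BJ)/def2-SVP in the gas phase for the trifluoromethyl member, 25.0 kcal/mol, and that for the fluoro member, 24.7 kcal/mol, are about the same. Now take the other two: the barrier in electronic energy above the separated molecules at ωB97M-V/def2-TZVP//B3LYP-D3(BJ)/def2-SVP in the gas phase for the methyl member, 25.8 kcal/mol, and that for the chloro member, 24.9 kcal/mol, are about the same. How wide is the whole spread? Across the four, the calculation finds a range of 1.1 kcal/mol between the lowest and the highest value of the barrier in electronic energy above the separated molecules at ωB97M-V/def2-TZVP//B3LYP-D3(BJ)/def2-SVP in the gas phase in the series. Beside that spread you can set a range of 2.0 kcal/mol between the lowest and the highest value of the barrier in electronic energy above the separated molecules at B3LYP-D3(BJ)/def2-SVP in the gas phase in the series.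

Now take one other quantity at a time, and begin with the reaction as a whole. How do the four members line up from reactants to product? They stand in rising order of the reaction energy in electronic energy between the separate, relaxed molecules of the two sides at ωB97M-V/def2-TZVP//B3LYP-D3(BJ)/def2-SVP in the gas phase: the trifluoromethyl member, -31.7 kcal/mol; the chloro member, -30.0 kcal/mol; the fluoro member, -28.9 kcal/mol, and the methyl member, -28.2 kcal/mol, about the same.

Next comes a distance. Go to the transition state and look at the contact between the diene end and the aldehyde oxygen. How long is it? The optimised structures place the members in rising order of the length of C8-O4 at the transition state: the chloro member, 2.04 Å, and the fluoro member, 2.04 Å, and the trifluoromethyl member, 2.04 Å, about the same; the methyl member, 2.09 Å.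

A distance is one measure of a forming bond, and bond order is another. Here, by bond order is meant the Wiberg bond order in the IAO basis, at B3LYP-D3(BJ)/def2-SVP. How far has each new bond come at the transition state? Start with the diene that bears the trifluoromethyl group: C3-C1 has covered 45% of the way to its product bond order at the transition state of the trifluoromethyl member, and C8-O4 has covered 36% of the way to its product bond order. Turn to the fluoro group: C3-C1 has covered 48% of the way to its product bond order at the transition state of the fluoro member, and C8-O4 has covered 35% of the way to its product bond order. With the methyl group on C7, C3-C1 has covered 46% of the way to its product bond order at the transition state of the methyl member, and C8-O4 has covered 32% of the way to its product bond order. With the chloro group there, C3-C1 has covered 47% of the way to its product bond order at the transition state of the chloro member, and C8-O4 has covered 35% of the way to its product bond order.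

What do you get if you treat each pair as one number? For the two groups bonded through the pairing of the opening list, the two forming bonds have made 41% of their change in bond order on average at the transition state of the trifluoromethyl member, and the two forming bonds have made 42% of their change in bond order on average at the transition state of the fluoro member. For the remaining two, the two forming bonds have made 39% of their change in bond order on average at the transition state of the methyl member, and the two forming bonds have made 41% of their change in bond order on average at the transition state of the chloro member.

How evenly do the two bonds change in each member? The calculation reports a synchronicity of 0.88 at the transition state of the trifluoromethyl member and a synchronicity of 0.85 at the transition state of the fluoro member. Beside those stand a synchronicity of 0.82 at the transition state of the methyl member and a synchronicity of 0.85 at the transition state of the chloro member.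

One question remains: where on the path does each transition state stand? The transition state of the trifluoromethyl member is central, and the transition state of the fluoro member is central. The transition state of the chloro member is central. The transition state of the methyl member is early.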